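Look at the reactant, `C=[C:2]([N:8]=[C:9](C)C)[C:5](C)=O`, and ask what hangs on each reacting atom. C2 is one end of a terminal carbon-carbon double bond, and it carries two further groups: the nitrogen N8 and the acetyl carbon C5. C5 bears a methyl group and the carbonyl oxygen. N8 is doubly bonded to C9, and C9 bears two methyl groups. Now set the product beside it: `C=[C:2]=[N:8][C:9](C)(C)[C:5](C)=O`. What has to change? C5-C2 breaks, and C5-C9 forms. In the product the acetyl group stands on C9, which has four carbon or nitrogen neighbours and only single bonds. C9-N8 drops to a single bond, and C2-N8 rises to a double bond, so C2 is doubly bonded on both sides in the product. Count the reacting atoms, C2, N8, C9 and C5, and you have a ring of four atoms at the transition state.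

What would you say from the drawings alone? A forecaster who saw no number tried this. The forecaster reasoned that an acetyl carbon could hold partial bonds to both carbons at once, with the carbonyl oxygen expected to take up charge. It reasoned that the two methyl groups on C9 should make the new bond costly to form. The forecaster thought the product should be less stable than the reactant, since the conjugation of the reactant would be lost. The forecaster concluded that the breaking bond should be well stretched at the saddle point while the forming bond should still be long, and that the breaking bond would be the further advanced of the two. For the barrier the forecaster argued that a four-membered ring around a carbonyl carbon with only partial bonds should cost a good deal of energy.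

How long are the two bonds at the saddle point? The calculation gives lengths of 2.09 Å for C5-C9 and 2.05 Å for C5-C2 at the transition state. On the forming bond: the forecast of 2.25 Å for C5-C9 came out 0.16 Å too long. On the breaking bond: the forecast of 2.15 Å for C5-C2 came out 0.10 Å too long, which counts as a hit.

How far has each bond come? A word on the measure: the charges are IAO charges and the bond orders are of Wiberg's kind, in the IAO basis, at B3LYP-D3(BJ)/def2-SVP on the data set's geometries. The calculation gives a bond order of 0.37 for C5-C9 at the transition state and a bond order of 0.36 for C5-C2. As shares of the whole change: C5-C9 stands at 39% of its change in bond order, and C5-C2 stands at 62% of its change in bond order. On the two compared: the blind forecast that C5-C2 would be further along than C5-C9 at the transition state holds: at the transition state, C5-C2 is further along than C5-C9. What of the two bonds to nitrogen? The calculation gives a bond order of 1.50 for C2-N8 at the transition state and a bond order of 1.25 for C9-N8. And where does the saddle point stand between the two sides? The average tells you: on average the two forming and breaking bonds stand at 51% of their change in bond order, and the transition state is central.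

Only now do we ask about energy, and a convention comes with it: what follows is electronic energy at B3LYP-D3/TZVP in the gas phase wherever nothing else is named, with each barrier counted from the reactant as the data set optimised it on its own. The RGD1 data set gives the energies, at B3LYP-D3/TZVP; ours, on the set's geometries, are the bond orders and charges, at B3LYP-D3(BJ)/def2-SVP; the set assigned the saddle point to this reaction with a trained classifier, and it reports no path followed from it at a DFT level. How high is the climb? The calculation gives a barrier in electronic energy at B3LYP-D3/TZVP in the gas phase (above the reactant as the data set optimised it on its own) that comes to 81.4 kcal/mol. On the barrier: the blind forecast of 34.0 kcal/mol for the barrier in electronic energy at B3LYP-D3/TZVP in the gas phase (above the reactant as the data set optimised it on its own) came out 47.4 kcal/mol too low. How do the two sides compare? The calculation gives a reaction energy in electronic energy at B3LYP-D3/TZVP in the gas phase (between the molecules of the two sides, each as the data set optimised it on its own) that comes to 9.8 kcal/mol. For the way back, the calculation gives a reverse barrier of 71.6 kcal/mol in electronic energy at B3LYP-D3/TZVP in the gas phase (above the product as the data set optimised it on its own).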